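A: The problem as set. Take the rearrangement `C[O:5][N:9](N)[CH2:3][NH:2]C>>C[O:5][CH2:3][N:9](N)[NH:2]C`, in which one molecule gives one molecule. How high is the barrier, and of the two breaking bonds N9-O5 and C3-N2, which is further along at the transition state? On the convention: what follows is electronic energy at B3LYP-D3/TZVP in the gas phase wherever nothing else is named, with each barrier counted from the reactant as the data set optimised it on its own. Bond orders and charges are ours, at B3LYP-D3(BJ)/def2-SVP on the geometries of the RGD1 data set; the energies are that set's own, at B3LYP-D3/TZVP; the set assigned the saddle point to this reaction with a trained classifier, and it reports no path followed from it at a DFT level. The data set lists this step in the opposite direction: the side told here as the reactant is the one that it lists as the product, and the barrier told here is counted from the data set's own energies of the saddle point and of that side.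

B: Read the structures for me, bonds and atoms, with nothing taken from a calculation.

A: In the reactant N9 bears the methoxy oxygen O5, an amino group and the methylene carbon C3. C3 in turn bears the methylamino nitrogen N2. In the product O5 sits on C3 and N2 sits on N9. Two bonds break, N9-O5 and C3-N2. Two bonds form, C3-O5 and N9-N2. The bond between N9 and C3 is drawn on both sides.

B: So two neighbouring atoms exchange their substituents. What kind of transition state does that ask for?

A: The reacting atoms C3, N2, N9 and O5 form a ring of four atoms.

B: What would somebody with only the drawings say about the height?

A: The forecaster reasoned that the nitrogen-oxygen bond is weak and should cost little to stretch. It also expected the lone pair on N9 to support C3 as the methylamino group departs. The forecaster thought that the product side would be the better bonded one, which should pull the barrier down. The forecaster judged that a four-centre exchange would nonetheless remain demanding.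

B: And the calculation?

A: For this step it gives a barrier of 63.5 kcal/mol in electronic energy at B3LYP-D3/TZVP in the gas phase (above the reactant as the data set optimised it on its own). On the height: the blind forecast of 41.0 kcal/mol for the barrier in electronic energy at B3LYP-D3/TZVP in the gas phase (above the reactant as the data set optimised it on its own) was 22.5 kcal/mol too low.

B: What of the two sides against each other?

A: The calculation gives a reaction energy in electronic energy at B3LYP-D3/TZVP in the gas phase (between the molecules of the two sides, each as the data set optimised it on its own) that comes to -7.0 kcal/mol. For the way back it gives a reverse barrier of 70.4 kcal/mol in electronic energy at B3LYP-D3/TZVP in the gas phase (above the product as the data set optimised it on its own).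

B: Now the geometry. What did the forecaster say about the oxygen, which has to change partners?

A: The forecaster expected the weak bond from O5 to N9 to be well stretched. It reasoned that this bond would yield before the new bond to C3 had developed much, so that the new bond should be long too.

B: The distances, then.

A: The saddle point shows C3-N2 at 1.84 Å and N9-O5 at 2.37 Å and C3-O5 at 1.93 Å and N9-N2 at 2.12 Å at the transition state. On the breaking bond at oxygen: the forecast of 1.85 Å for N9-O5 was 0.52 Å too short. On the forming bond at oxygen: the forecast of 1.95 Å for C3-O5 was 0.02 Å too long, which counts as a hit.

B: Lengths of unlike bonds are awkward to set side by side. How far has each bond changed?

A: A word on terms: by bond order is meant the Wiberg bond order in the IAO basis, by charge the IAO charge, at B3LYP-D3(BJ)/def2-SVP on the data set's geometries. For the two breaking bonds, N9-O5 stands at 89% of its change in bond order at the transition state, and C3-N2 stands at 54% of its change in bond order. In the orders themselves, the bond order of C3-N2 at the transition state, 0.49, is larger than that of N9-O5, 0.12.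

B: And the forming pair?

A: There C3-O5 stands at 37% of its change in bond order at the transition state, and N9-N2 stands at 31% of its change in bond order. As orders, the bond order of C3-O5 at the transition state, 0.37, and that of N9-N2, 0.35, are about the same.

B: With O5 that detached from N9, where does the charge sit?

A: The calculation puts a charge of -0.60 e on O5 at the transition state and a charge of -0.41 e on N2. The two atoms that keep their mutual bond carry a charge of 0.04 e on C3 and a charge of -0.06 e on N9.

B: How does the saddle point stand over all four bonds?

A: Over the set, on average the four forming and breaking bonds stand at 53% of their change in bond order, and the transition state is central.

The answer: a barrier of 63.5 kcal/mol in electronic energy at B3LYP-D3/TZVP in the gas phase (above the reactant as the data set optimised it on its own); N9-O5 further along than C3-N2 at the transition state.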